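`C[Se@:8](=[O:7])[C:4]1(C2CCC2)CC[CH2:1]1`

What can be trusted before any number comes in? Only the drawing. Se8 carries a methyl group and a doubly bonded O7, and it is joined to C4. C4 is a carbon of a four-membered ring and also bears a cyclobutyl group. C1, the neighbour of C4 in that ring, is a methylene carbon and holds H1. The step as drawn is `C[Se@:8](=[O:7])[C:4]1(C2CCC2)CC[CH2:1]1>>C[Se:8][OH:7].C1CC([C:4]2=[CH:1]CC2)C1`. Reading the two sides against each other, H1-O7 forms, H1-C1 breaks and C4-Se8 breaks, while C1-C4 rises to a double bond and O7-Se8 drops to a single bond. The ring keeps its four atoms, and the cyclobutyl group stays on C4. The step drawn here, read from left to right, is a selenoxide syn elimination.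

Two things have to be known. How high is the barrier of this step, and how far does that number differ from level to level? The saddle point and the minima on both sides were optimised at B3LYP-D3(BJ)/def2-SVP, and every other level here is a single point on those geometries. The level is B3LYP-D3(BJ)/def2-SVP in the gas phase, the energies are given in electronic energy and a barrier is counted from the reactant at its lowest located minimum, unless something else is named.

What does the level of the geometries say? The calculation finds a 20.5 kcal/mol barrier above the reactant at its lowest located minimum, in electronic energy at B3LYP-D3(BJ)/def2-SVP in the gas phase. For the balance of the step, it has a reaction energy of 7.4 kcal/mol between the separate, relaxed molecules of the two sides, in electronic energy at B3LYP-D3(BJ)/def2-SVP in the gas phase.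

One level is one answer, so the sceptic asks the next one. What does B3LYP/6-31G(d) make of the same structures? The step is assigned a 22.2 kcal/mol barrier above the reactant at its lowest located minimum, in electronic energy at B3LYP/6-31G(d)//B3LYP-D3(BJ)/def2-SVP in the gas phase. Its balance comes out as a reaction energy of -0.7 kcal/mol between the separate, relaxed molecules of the two sides, in electronic energy at B3LYP/6-31G(d)//B3LYP-D3(BJ)/def2-SVP in the gas phase. How large is the shift? In electronic energy in the gas phase, the change from B3LYP-D3(BJ)/def2-SVP to B3LYP/6-31G(d)//B3LYP-D3(BJ)/def2-SVP raises the barrier, counted from the reactant at its lowest located minimum, by 1.7 kcal/mol.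

And B3LYP-D3(BJ)/6-31G(d)? Here the step has a 23.2 kcal/mol barrier above the reactant at its lowest located minimum, in electronic energy at B3LYP-D3(BJ)/6-31G(d)//B3LYP-D3(BJ)/def2-SVP in the gas phase. The balance stands at a reaction energy of 10.1 kcal/mol between the separate, relaxed molecules of the two sides, in electronic energy at B3LYP-D3(BJ)/6-31G(d)//B3LYP-D3(BJ)/def2-SVP in the gas phase. The shift must be stated separately: in electronic energy in the gas phase, the change from B3LYP-D3(BJ)/def2-SVP to B3LYP-D3(BJ)/6-31G(d)//B3LYP-D3(BJ)/def2-SVP raises the barrier, counted from the reactant at its lowest located minimum, by 2.7 kcal/mol.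

Three levels remain, each with another name. What does M06-2X/def2-TZVP give? The step carries a 28.3 kcal/mol barrier above the reactant at its lowest located minimum, in electronic energy at M06-2X/def2-TZVP//B3LYP-D3(BJ)/def2-SVP in the gas phase, and its balance is a reaction energy of 6.1 kcal/mol between the separate, relaxed molecules of the two sides, in electronic energy at M06-2X/def2-TZVP//B3LYP-D3(BJ)/def2-SVP in the gas phase. For the shift, in electronic energy in the gas phase, the change from B3LYP-D3(BJ)/def2-SVP to M06-2X/def2-TZVP//B3LYP-D3(BJ)/def2-SVP raises the barrier, counted from the reactant at its lowest located minimum, by 7.8 kcal/mol.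

The same questions go to ωB97X-D/def2-TZVP. The computed step has a 29.2 kcal/mol barrier above the reactant at its lowest located minimum, in electronic energy at ωB97X-D/def2-TZVP//B3LYP-D3(BJ)/def2-SVP in the gas phase, with a reaction energy of 8.2 kcal/mol between the separate, relaxed molecules of the two sides, in electronic energy at ωB97X-D/def2-TZVP//B3LYP-D3(BJ)/def2-SVP in the gas phase. Its shift is this: in electronic energy in the gas phase, the change from B3LYP-D3(BJ)/def2-SVP to ωB97X-D/def2-TZVP//B3LYP-D3(BJ)/def2-SVP raises the barrier, counted from the reactant at its lowest located minimum, by 8.7 kcal/mol.

That leaves ωB97M-V/def2-TZVP. The step now shows a 28.8 kcal/mol barrier above the reactant at its lowest located minimum, in electronic energy at ωB97M-V/def2-TZVP//B3LYP-D3(BJ)/def2-SVP in the gas phase, along with a reaction energy of 7.2 kcal/mol between the separate, relaxed molecules of the two sides, in electronic energy at ωB97M-V/def2-TZVP//B3LYP-D3(BJ)/def2-SVP in the gas phase. And the shift? In electronic energy in the gas phase, the change from B3LYP-D3(BJ)/def2-SVP to ωB97M-V/def2-TZVP//B3LYP-D3(BJ)/def2-SVP raises the barrier, counted from the reactant at its lowest located minimum, by 8.3 kcal/mol.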